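One molecule, `[H]/N=[CH:5]\[O:1]C`, carries a methoxy group on C5 through O1, and C5 also bears a hydrogen and a doubly bonded imino group. The other, `N=[C:2]=[N:7]N`, has C2 between two double bonds, one to an imino group and one to N7, and N7 bears an amino group.

What has to change on the way to `[H]/N=[CH:5]\[N:7](N)/[C:2](=N/[H])[O:1]C`? The methoxy group ends up on C2, and C5 ends up on N7. C2-O1 and N7-C5 form and C5-O1 breaks, all in the same step. N7-C2 drops to a single bond.

What holds these changes together at the saddle point? There the reacting atoms form a ring of four atoms: N7, C5, O1 and C2.

Where was this structure found? The saddle point and the minima on both sides were optimised at B3LYP-D3(BJ)/def2-SVP in the gas phase. Every other level in this text is a single point on those geometries. Two questions are open: how high is the barrier at each level, and how far does each number lie from that of the geometry's own level?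

The height comes first. Here the level is B3LYP-D3(BJ)/def2-SVP in the gas phase and the energies are given in electronic energy, unless something else is named; a barrier is counted from the separated molecules. For this four-membered arrangement of N7, C5, O1 and C2, the calculation arrives at a barrier in electronic energy above the separated molecules at B3LYP-D3(BJ)/def2-SVP in the gas phase that comes to 40.6 kcal/mol.

What do the single points give for the same step? They open with a barrier in electronic energy above the separated molecules at B3LYP/def2-SVP//B3LYP-D3(BJ)/def2-SVP in the gas phase that comes to 45.5 kcal/mol. Next comes a barrier in electronic energy above the separated molecules at M06-2X/def2-TZVP//B3LYP-D3(BJ)/def2-SVP in the gas phase that comes to 47.8 kcal/mol. The third single point yields a barrier in electronic energy above the separated molecules at ωB97M-V/def2-TZVP//B3LYP-D3(BJ)/def2-SVP in the gas phase that comes to 45.3 kcal/mol.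

That leaves the distances between these numbers. What does the dispersion term contribute at the geometry's own level? At B3LYP-D3(BJ)/def2-SVP, in electronic energy, the D3(BJ) dispersion term lowers the barrier, counted from the separated molecules, by 4.9 kcal/mol.

And the two remaining levels, each set beside the geometry's own? For the second single point's level, set against B3LYP-D3(BJ)/def2-SVP, M06-2X/def2-TZVP//B3LYP-D3(BJ)/def2-SVP raises the barrier, counted from the separated molecules, by 7.2 kcal/mol, both in electronic energy in the gas phase. For the third, set against B3LYP-D3(BJ)/def2-SVP, ωB97M-V/def2-TZVP//B3LYP-D3(BJ)/def2-SVP raises the barrier, counted from the separated molecules, by 4.7 kcal/mol, both in electronic energy in the gas phase.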